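`CCC/[C:8](C)=[S+:7]/[O-:5].OC[C:1]#[CH:9]`

Start with the ring of five atoms in which the bonds change, C8, S7, O5, C1 and C9, and read them off this reaction: `CCC/[C:8](C)=[S+:7]/[O-:5].OC[C:1]#[CH:9]>>CCC[C@:8]1(C)[S:7][O:5][C:1](CO)=[CH:9]1`. In the sulfine, C8 carries a methyl and a propyl group and is double-bonded to S7, which bears the positive formal charge, while O5 bears the negative one. In the partner, C1 carries the hydroxymethyl group and is triple-bonded to C9, which carries a hydrogen. What must happen? Two bonds form, C8-C9 and O5-C1. C8-S7 drops to a single bond, and C9-C1 drops to a double bond. The step drawn here, read from left to right, is a 1,3-dipolar cycloaddition of a sulfine (a thiocarbonyl oxide) to an alkyne. This sulfine has two forms, and this step starts from the one with the larger group on carbon across from the oxygen; its barrier and reaction energy count from that form alone.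

You now have one saddle point, and you can ask three things about it. How high is it? In which kind of energy? Counted from where? For this case, unless something else is named, barriers are counted from the separated molecules and given in electronic energy, in the gas phase, at ωB97M-V/def2-TZVP//B3LYP-D3(BJ)/def2-SVP. On that footing the calculation gives a barrier of 18.7 kcal/mol in electronic energy above the separated molecules at ωB97M-V/def2-TZVP//B3LYP-D3(BJ)/def2-SVP in the gas phase.

Now walk through the kinds of energy with me, one at a time. What does zero-point energy do? You get a barrier of 19.9 kcal/mol in electronic energy with zero-point energy above the separated molecules at ωB97M-V/def2-TZVP//B3LYP-D3(BJ)/def2-SVP in the gas phase. And enthalpy? Your next stop is a barrier of 19.0 kcal/mol in enthalpy above the separated molecules at ωB97M-V/def2-TZVP//B3LYP-D3(BJ)/def2-SVP in the gas phase. What enters the rate constant of the step is the difference between the transition state and the starting point once thermal and entropy terms are counted. Your first figure of this kind is a barrier of 33.3 kcal/mol in free energy (harmonic, 1 atm) above the separated molecules at ωB97M-V/def2-TZVP//B3LYP-D3(BJ)/def2-SVP in the gas phase. What about the treatment of the low modes? Then you have a barrier of 33.5 kcal/mol in free energy (low modes after Grimme, 1 atm) above the separated molecules at ωB97M-V/def2-TZVP//B3LYP-D3(BJ)/def2-SVP in the gas phase. And the standard state? Change it and you arrive at a barrier of 31.6 kcal/mol in free energy (low modes after Grimme, 1 M) above the separated molecules at ωB97M-V/def2-TZVP//B3LYP-D3(BJ)/def2-SVP in the gas phase.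

Where does the count begin? With two partners you have two zeros, the separated molecules and the complex that they form. Take the complex as the zero, and the calculation returns a barrier of 27.1 kcal/mol in electronic energy above the complex of the two partners at ωB97M-V/def2-TZVP//B3LYP-D3(BJ)/def2-SVP in the gas phase. In the free energy you reached a moment ago, the same zero gives a barrier of 29.3 kcal/mol in free energy (low modes after Grimme, 1 M) above the complex of the two partners at ωB97M-V/def2-TZVP//B3LYP-D3(BJ)/def2-SVP in the gas phase. How far apart do the two zeros lie at the level of the geometries? Counted from the complex of the two partners the barrier in electronic energy at B3LYP-D3(BJ)/def2-SVP in the gas phase is 13.0 kcal/mol higher than counted from the separated molecules. One caution: in a basis of this size each partner borrows the other's basis functions once the two are close, which lowers the complex and the transition state by a few kcal/mol against the separated molecules (basis-set superposition).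

Where does the step lead? The step shows a reaction energy of -49.1 kcal/mol in electronic energy between the minima at the two ends of the path at B3LYP-D3(BJ)/def2-SVP in the gas phase. You also find a reaction energy of -42.3 kcal/mol in electronic energy between the minima at the two ends of the path at ωB97M-V/def2-TZVP//B3LYP-D3(BJ)/def2-SVP in the gas phase.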